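`FC(F)(F)[C:6]#[N+:5][S-:4].CC(=O)[C:3]#[CH:7]`

Two bonds have to be made here, C6-C3 and S4-C7, and the reaction as drawn is `FC(F)(F)[C:6]#[N+:5][S-:4].CC(=O)[C:3]#[CH:7]>>CC(=O)[c:3]1[c:6](C(F)(F)F)[n:5][s:4][cH:7]1`. As drawn, from left to right, this step is a 1,3-dipolar cycloaddition of a nitrile sulfide to an alkyne.

Start with the left side. One molecule is a chain of C6, N5 and S4, with a trifluoromethyl group on C6, a formal positive charge on N5 and a formal negative charge on S4. The other is a terminal alkyne: C7 carries the hydrogen and C3 carries the acetyl group. No bond is drawn as broken outright. C6 bonds to C3 and S4 bonds to C7, so the two pieces close into a five-membered ring of C3, C6, N5, S4 and C7. In the product, the ring carbons C3 and C6 are neighbours, one with the acetyl group and the other with the trifluoromethyl group, and C7 keeps its hydrogen.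

Anyone planning this reaction has two plain questions. How high is the barrier to joining these two molecules? And how far does that number differ from one level of theory to another? The saddle point and the minima on both sides were optimised at B3LYP-D3(BJ)/def2-SVP. Two further levels were then applied as single points on those geometries. First, the ground rules: barriers are counted from the separated molecules; unless something else is named they are given in electronic energy, in the gas phase, at B3LYP-D3(BJ)/def2-SVP.

What does changing the level do to the barrier? Take the two single-point levels in turn. Set against B3LYP-D3(BJ)/def2-SVP, M06-2X/def2-TZVP//B3LYP-D3(BJ)/def2-SVP raises the barrier, counted from the separated molecules, by 4.9 kcal/mol, both in electronic energy in the gas phase. The second single-point level comes next: set against B3LYP-D3(BJ)/def2-SVP, ωB97X-D/def2-TZVP//B3LYP-D3(BJ)/def2-SVP raises the barrier, counted from the separated molecules, by 6.0 kcal/mol, both in electronic energy in the gas phase.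

With the shifts in hand, what are the barriers themselves? The barrier in electronic energy above the separated molecules in the gas phase, always with the saddle point and the minima on both sides as optimised at B3LYP-D3(BJ)/def2-SVP, comes to 0.7 kcal/mol at B3LYP-D3(BJ)/def2-SVP, 5.6 kcal/mol at M06-2X/def2-TZVP and 6.8 kcal/mol at ωB97X-D/def2-TZVP.

What happens once the two molecules have met? The calculation has a barrier in electronic energy above the complex of the two partners at B3LYP-D3(BJ)/def2-SVP in the gas phase that comes to 8.3 kcal/mol. Counted from the complex of the two partners the barrier in electronic energy at B3LYP-D3(BJ)/def2-SVP in the gas phase is 7.6 kcal/mol higher than counted from the separated molecules. Keep basis-set superposition in mind: with a double-zeta basis, partners that sit close use each other's basis functions, so the complex and the saddle point both come out a few kcal/mol too low relative to the separated molecules.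

Now the overall change, from the two starting molecules to the ring product. How much energy separates the two sides? Computed values begin with a -93.0 kcal/mol reaction energy in electronic energy between the separate, relaxed molecules of the two sides at B3LYP-D3(BJ)/def2-SVP in the gas phase. Next comes a -94.5 kcal/mol reaction energy in electronic energy between the separate, relaxed molecules of the two sides at M06-2X/def2-TZVP//B3LYP-D3(BJ)/def2-SVP in the gas phase. The last of the three is a -96.8 kcal/mol reaction energy in electronic energy between the separate, relaxed molecules of the two sides at ωB97X-D/def2-TZVP//B3LYP-D3(BJ)/def2-SVP in the gas phase.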